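`C/[CH:4]=[CH:8]/[CH:9]=[CH2:7].C[N:3]=[O:2]>>C[C@@H:4]1[CH:8]=[CH:9][CH2:7][O:2][N:3]1C`

`[CH2:4]=[CH:8][CH:9]=[CH2:7].C[N:3]=[O:2]>>C[N:3]1[CH2:4][CH:8]=[CH:9][CH2:7][O:2]1`

One class holds both reactions shown: taken from left to right as drawn, either one is a hetero-Diels-Alder reaction of a diene with a heterodienophile.

The single change between the two structures is the group on C4: a methyl group in the methyl member, a hydrogen atom in the hydrogen member. The left-hand side of each reaction holds two separate molecules: an open-chain diene with the carbon atoms C4, C8, C9 and C7 in a row, and a molecule in which N3, bearing a methyl group, is double-bonded to O2. The right-hand side holds one molecule, a six-membered ring of N3, C4, C8, C9, C7 and O2. C4-N3 and C7-O2 are the new bonds of this ring. No bond is gone entirely: C4-C8 drops to a single bond, C9-C7 drops to a single bond, N3-O2 drops to a single bond, and C8-C9 rises to a double bond. On the left-hand side the changed group sits on C4, a terminal atom of the diene and an atom whose bonds change. On the right-hand side it sits on C4 again, the ring carbon bonded to N3.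

The same structures, those optimised at B3LYP-D3(BJ)/def2-SVP, are used at both levels; one definition serves both members: right-hand side less left-hand side, taken between the separate, relaxed molecules of the two sides; the four reaction energies are electronic energies, computed for the gas phase; which member has the lower, that is the more negative, reaction energy is said only for differences above 1.0 kcal/mol.

Taken at M06-2X/def2-TZVP, the reaction energy is -33.6 kcal/mol in the methyl member's case and -36.9 kcal/mol in the hydrogen member's; the difference comes to 3.3 kcal/mol, and the lower value belongs to the hydrogen member.

For the reaction energy at ωB97M-V/def2-TZVP the calculation returns -31.9 kcal/mol for the methyl member and -35.2 kcal/mol for the hydrogen member: the hydrogen member is lower in reaction energy by 3.3 kcal/mol.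

Run the hydrogen member's reaction forwards and the methyl member's backwards, on paper: the energy of that exchange is the hydrogen member's reaction energy less the methyl member's.

The methyl member's reaction energy shifts by +1.7 kcal/mol between M06-2X/def2-TZVP and ωB97M-V/def2-TZVP; the hydrogen member's shifts by +1.7 kcal/mol: the difference stays at -3.3 kcal/mol, the same to the tenth.

Within the class (527 counted pairs from 530 reactions), 0.2 kcal/mol is the median size of a difference's change, 0.7 kcal/mol that of a reaction energy's shift; in eight pairs out of ten the change is 0.5 kcal/mol or less; of 373 pairs with a lower member at M06-2X/def2-TZVP, that member is still the lower at ωB97M-V/def2-TZVP in 354, the other one in none, and the call is too close in 19; this pair was itself counted.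

For one more pair from the class, carry the difference at M06-2X/def2-TZVP over unchanged; eight times out of ten the difference at ωB97M-V/def2-TZVP lies within 0.5 kcal/mol of that; in 354 of the 373 ranked pairs the lower member stays the same; single reaction energies are shifted at least twice as much, 0.7 kcal/mol against 0.2 kcal/mol in the median; whether either level is right in itself, these counts do not say.

The rule holds exactly here: the difference is the same to the tenth at both settings; the ranking is the same both times: the hydrogen member lies lower at M06-2X/def2-TZVP and at ωB97M-V/def2-TZVP.

How often such an estimate holds was counted on some computed cases of the class; for further cases it may hold less often.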